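`FC(F)[CH2:3][OH:1].C1CC1[CH:4]=[O:6]>>FC(F)[CH:3]=[O:1].C1CC1[CH2:4][OH:6]`

`C1COC([CH2:3][OH:1])O1.C1CC1[CH:4]=[O:6]>>C1COC([CH:3]=[O:1])O1.C1CC1[CH2:4][OH:6]`

The two reactions shown share their class: either one, taken from left to right as drawn, is an uncatalysed transfer of two hydrogens from an alcohol to a carbonyl group.

Both reactions have cyclopropanecarbaldehyde, `C1CC1[CH:4]=[O:6]`, on the left-hand side and cyclopropylmethanol, `C1CC1[CH2:4][OH:6]`, on the right-hand side. The partner on the left-hand side is a primary alcohol: `FC(F)[CH2:3][OH:1]` in the difluoromethyl member and `C1COC([CH2:3][OH:1])O1` in the 1,3-dioxolan-2-yl member. The partner on the right-hand side is the aldehyde with the same carbon skeleton as that alcohol: `FC(F)[CH:3]=[O:1]` in the difluoromethyl member and `C1COC([CH:3]=[O:1])O1` in the 1,3-dioxolan-2-yl member. The labels and the bond changes are common to the two members. H3-C4 and H1-O6 are new bonds on the right-hand side, and H3-C3 and O1-H1 are gone. C3-O1 rises to a double bond, and C4-O6 drops to a single bond. The one changed group is the group on C3. In the difluoromethyl member it is a single carbon bearing two fluorine atoms. The 1,3-dioxolan-2-yl group is a five-membered ring with two oxygen atoms, attached through the ring carbon between them. On each side of both reactions, this group stands directly on C3, an atom whose bonds change, and one atom away from O1. C4 and O6 belong to the other molecule, which carries no part of the group.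

A difference of 1.0 kcal/mol or less is too close to call; above that, the lower reaction energy is the more negative or less positive one; the structures of reactants and products were optimised once, at B3LYP-D3(BJ)/def2-SVP, and their harmonic frequencies come from that level too; neither the level nor the medium changes: each number is a reaction energy at B3LYP-D3(BJ)/def2-SVP in the gas phase; right-hand side less left-hand side, taken between the separate, relaxed molecules of the two sides: that is either member's reaction energy; in the zero-point-corrected energy each molecule's electronic energy is raised by the zero-point energy of its harmonic vibrations.

For the reaction energy in electronic energy the calculation returns 11.9 kcal/mol for the difluoromethyl member and 9.7 kcal/mol for the 1,3-dioxolan-2-yl member, so that the 1,3-dioxolan-2-yl member lies 2.2 kcal/mol lower.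

The difluoromethyl member's reaction energy in the zero-point-corrected energy amounts to 11.5 kcal/mol, the 1,3-dioxolan-2-yl member's to 9.3 kcal/mol: the 1,3-dioxolan-2-yl member is lower in reaction energy by 2.2 kcal/mol.

The difference, the 1,3-dioxolan-2-yl member's reaction energy less the difluoromethyl member's, is what a formal exchange would cost or give: the 1,3-dioxolan-2-yl member's reaction forwards together with the difluoromethyl member's backwards.

From electronic energy to the zero-point-corrected energy, -0.4 kcal/mol is the shift of the difluoromethyl member's reaction energy and -0.4 kcal/mol that of the 1,3-dioxolan-2-yl member's; the difference is -2.2 kcal/mol both times: unchanged to the tenth.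

In this class, where 242 pairs of 215 reactions are counted, the median shift of a reaction energy is 0.3 kcal/mol in size, the median change of a difference 0.2 kcal/mol; eight in ten differences change by 0.4 kcal/mol or less; of 153 pairs with a lower member in electronic energy, that member is still the lower in the zero-point-corrected energy in 145, the other one in none, and the call is too close in 8; this pair is part of that count.

Given a further pair from this class, take the difference in the zero-point-corrected energy to be its value in electronic energy: within 0.4 kcal/mol of that value eight times out of ten; in 145 of the 153 ranked pairs the lower member stays the same; the 0.2 kcal/mol of a difference compares with 0.3 kcal/mol for a reaction energy on its own: larger, though not double; whether the harmonic treatment is right in itself, these counts do not say.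

The rule holds exactly here: the difference is the same to the tenth at both settings; the 1,3-dioxolan-2-yl member stays the lower member, in electronic energy and in the zero-point-corrected energy.

How often such an estimate holds was counted on some computed cases of the class; for further cases it may hold less often.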